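The groups on and next to the reacting atoms can be read directly from the drawing of this step, `O=c1o[cH:3][c:8](C(F)(F)F)[cH:5][cH:4]1.C1CC1[C:9]#[CH:7]>>O=C1O[C@@H:3]2[C:8](C(F)(F)F)=[CH:5][C@H:4]1[C:9](C1CC1)=[CH:7]2`. In the pyrone ring, C3 carries a hydrogen and is bonded to the ring oxygen. C4 also carries a hydrogen and is bonded to the carbonyl carbon. The trifluoromethyl group stands on C8, the ring neighbour of C3, and C5 links C8 to C4. On the alkyne, C9 carries the cyclopropyl group, while C7 is the terminal carbon with its hydrogen.

As drawn, from left to right, this step is a Diels-Alder reaction of a 2-pyrone with an alkyne.

Two bonds form, C3-C7 and C4-C9. As drawn, the product has a double bond at C5-C8, and the triple bond C9-C7 has become a double bond.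

The forecaster judged the pyrone electron-poor and the cyclopropyl group a weak donor. In the forecaster's view the polarity of the pair was modest, so the step should run in a single stage with no intermediate. The forecaster expected C7 to be the nucleophilic end and C3 the electrophilic end; it reasoned that C3-C7 should form ahead of C4-C9. The forecaster expected a central transition state with both bonds partly made. The forecaster reasoned that an alkyne would be a poorer partner than an alkene. It also thought the pyrone would have to give up the stabilisation of its ring, and it fixed a figure for the barrier from these two points.

For all that comes next, unless something else is named, an energy here is an electronic energy at B3LYP-D3(BJ)/def2-SVP in the gas phase, and a barrier is counted from the complex of the two partners. Throughout, the bond orders are of Wiberg's kind, in the IAO basis.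

The blind forecast that the path would run in one stage holds: the path has a single stage. Where does the transition state lie? The transition state comes at 32% of the stretch of the path in which the bonds change. The bonds to look at there are C3-C7 and C4-C9: at 32% of the stretch of the path in which the bonds change the electronic energy at B3LYP-D3(BJ)/def2-SVP in the gas phase is 23.9 kcal/mol above the complex of the two partners, with C4-C9 at 2.65 Å (bond order 0.19), C3-C7 at 1.97 Å (0.47).

How high is the climb? The calculation gives a barrier in electronic energy above the complex of the two partners at ωB97M-V/def2-TZVP//B3LYP-D3(BJ)/def2-SVP in the gas phase that comes to 27.5 kcal/mol, and beside it stands a barrier in electronic energy above the complex of the two partners at B3LYP-D3(BJ)/def2-SVP in the gas phase that comes to 23.9 kcal/mol. The blind forecast of 27.0 kcal/mol for the barrier in electronic energy above the complex of the two partners at B3LYP-D3(BJ)/def2-SVP in the gas phase was 3.1 kcal/mol too high.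

How far have the bond changes come at this saddle point? The blind forecast that the transition state would be central does not hold: judged by how far the bond changes have come at the transition state, 33% on average (under 40% early, over 60% late), the transition state is early; the per cent of the stretch says where it lies on the way, which is another measure.

Do the two bonds change together or one after the other? The blind forecast that C3-C7 would change before C4-C9 along the path holds: along the path C3-C7 changes before C4-C9. In the computed path, C3-C7 is half changed at 34% of the stretch of the path in which the bonds change, and C4-C9 is half changed at 61% of that stretch.

Then the atoms to watch are again C4, C9, C3 and C7: at 98% of the stretch of the path in which the bonds change the electronic energy at B3LYP-D3(BJ)/def2-SVP in the gas phase is 18.3 kcal/mol below the complex of the two partners, with C4-C9 at 1.69 Å (bond order 0.87), C3-C7 at 1.54 Å (0.97).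

The point at 98% of that stretch is not the path's end: its energy stands 12.6 kcal/mol above the minimum at the product end of the path. For the step as a whole, the calculation gives a reaction energy in electronic energy between the minima at the two ends of the path at B3LYP-D3(BJ)/def2-SVP in the gas phase that comes to -30.9 kcal/mol.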